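`[H]/N=C(\C)C[C:5](=[N:2]/[H])/[C:4](C)=[N:7]/[H]`

I start with the bonds. N7-H2 forms. C5-C4 breaks. N2-H2 breaks. That is the whole list of bonds made and lost, and I write the step out with its labels: `[H]/N=C(\C)C[C:5](=[N:2]/[H])/[C:4](C)=[N:7]/[H]>>[H]/N=C(\C)C[C:5]#[N:2].C[C-:4]=[NH2+:7]`.

Now the reactant, `[H]/N=C(\C)C[C:5](=[N:2]/[H])/[C:4](C)=[N:7]/[H]`. C5 carries an imine nitrogen, N2, and N2 holds H2. C5 is also joined to C4. C4 carries a methyl group and its own imine nitrogen, N7. The atoms H2, N2, C5, C4 and N7 form one chain. H2 leaves one end of that chain and lands on the other end. The carbon-carbon link in the middle is cut, so the molecule falls into two fragments.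

The products tell me what is left. One is `[H]/N=C(\C)C[C:5]#[N:2]`. Here C5-N2 gains triple-bond character, as drawn, and C5 keeps only the methylene carbon as its other neighbour. The second is `C[C-:4]=[NH2+:7]`, where N7 now holds two hydrogens and a formal positive charge, and C4 a formal negative charge.

I have three questions. Do the two bonds to H2 change together or one after the other? Where on the path does the transition state lie? How high is the barrier?

I need conventions. For the bonds, bond orders are Wiberg bond orders in the IAO basis. For the energies, barriers are counted from the minimum at the reactant end of the path; unless something else is named they are given in electronic energy, in the gas phase, at B3LYP-D3(BJ)/def2-SVP.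

I walk the path from the reactant end. I look at H2 and its two nitrogens, and at the carbon-carbon link. The calculation finds that at 2% of the stretch of the path in which the bonds change the electronic energy at B3LYP-D3(BJ)/def2-SVP in the gas phase is 10.8 kcal/mol above the minimum at the reactant end of the path, with N7-H2 at 1.88 Å (bond order 0.08), C5-C4 at 1.64 Å (0.90), N2-H2 at 1.05 Å (0.83).

Next I want the order of the hydrogen's two bonds. In the calculation, along the path N2-H2 and N7-H2 change together. I can pin that down, one bond at a time. N2-H2 is half changed at 32% of the stretch of the path in which the bonds change. N7-H2 is half changed at 32% of that stretch.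

Now the carbon-carbon link gets the same question. C5-C4 is half changed at 42% of that stretch.

Where is the top? The transition state lies at 45% of that stretch. I look at the same three bonds there. At 45% of the stretch of the path in which the bonds change the electronic energy at B3LYP-D3(BJ)/def2-SVP in the gas phase is 44.6 kcal/mol above the minimum at the reactant end of the path, with N7-H2 at 1.10 Å (bond order 0.68), C5-C4 at 2.01 Å (0.45), N2-H2 at 1.65 Å (0.20). On the character of this saddle point, judged by how far the bond changes have come, the transition state is late.

The height is next. The path's own top gives a barrier of 44.6 kcal/mol in electronic energy above the minimum at the reactant end of the path at B3LYP-D3(BJ)/def2-SVP in the gas phase. A single-point energy on the same geometries gives a barrier of 45.9 kcal/mol in electronic energy above the minimum at the reactant end of the path at ωB97M-V/def2-TZVP//B3LYP-D3(BJ)/def2-SVP in the gas phase.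

One thing is left: the product end. I ask where H2 stands, how wide the gap between C5 and C4 is, and what the energy is. Computed, at 100% of the stretch of the path in which the bonds change the electronic energy at B3LYP-D3(BJ)/def2-SVP in the gas phase is 39.0 kcal/mol above the minimum at the reactant end of the path, with N7-H2 at 1.03 Å (bond order 0.83), C5-C4 at 2.56 Å (0.09), N2-H2 at 1.98 Å (0.06).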